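Two bonds have to be made in `C[C:2]#[N+:4][CH2-:8].CN(C)/[CH:1]=[CH:6]/C=O>>CN(C)[C@@H:1]1[CH2:8][N:4]=[C:2](C)[C@H:6]1C=O`: the new bonds are C2-C6 and C8-C1, and C6-C1 drops to a single bond. As drawn, from left to right, this step is a 1,3-dipolar cycloaddition of a nitrile ylide to an alkene. In the ylide `[CH2-:8][N+:4]#[C:2]C`, C2 carries a methyl group and a triple bond to N4; N4 carries the formal positive charge and is joined to C8, a methylene end with the formal negative charge. The alkene `CN(C)/[CH:1]=[CH:6]/C=O` has two different ends: C1 carries a dimethylamino group, C6 carries an aldehyde group, and the two groups stand trans across the double bond as drawn. The product `C[C:2]1=[N:4][CH2:8][C@@H:1](N(C)C)[C@@H:6]1C=O` has a new five-membered ring made of C1, C8, N4, C2 and C6, and the formal charges are gone. In that ring, C2 bears its methyl group and a double bond to N4, C6 bears the aldehyde group and a hydrogen, C1 bears the dimethylamino group and a hydrogen, and C8 is a methylene group between N4 and C1. Geometries from B3LYP-D3(BJ)/def2-SVP; on them electronic energies in the gas phase, barriers from the separated molecules. The barrier of this step: 7.4 kcal/mol at B3LYP-D3(BJ)/def2-SVP; 8.7 kcal/mol at B3LYP-D3(BJ)/def2-TZVP; the move, +1.3 kcal/mol. Eight of ten of the 105 steps of its class computed alike show a move between +1.4 kcal/mol and +2.2 kcal/mol, with a median of +1.8 kcal/mol: this step lies under the lower end of that span. For a next step of this class computed alike, add the class's median to its barrier at B3LYP-D3(BJ)/def2-SVP and allow 0.4 kcal/mol either way for the barrier at B3LYP-D3(BJ)/def2-TZVP: it held in eight of ten or more of these steps. This step's own barriers, 7.4 kcal/mol at B3LYP-D3(BJ)/def2-SVP and 8.7 kcal/mol at B3LYP-D3(BJ)/def2-TZVP, differ by 1.3 kcal/mol; the sum with the median, 9.2 kcal/mol, is 0.5 kcal/mol off, outside the allowance. This step belongs to the 105 steps counted.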